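The reaction as drawn is `COC(=O)[C:5]1=[CH:3][C@H:2]2C[C@H](c3ccsc3)[C@@H:7]1[O:4][C:8]2=O>>COC(=O)[C:5]1=[CH:7][C@@H](c2ccsc2)C[CH:2]=[CH:3]1.O=[C:8]=[O:4]`. The methyl ester group sits on C5, a ring carbon double-bonded to C3 and singly bonded to C7. C7 carries the bridging oxygen O4, and the ring carbon next to it bears the thienyl group. C2, at the other bridgehead, is joined to the carbonyl carbon C8, so a lactone bridge made of C8 and O4 spans C2 and C7 across the six-membered carbocycle. A methylene group stands between C2 and the thienyl-bearing carbon.

The step drawn here, read from left to right, is a retro-Diels-Alder loss of carbon dioxide from the bicyclic adduct of a 2-pyrone and an alkene.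

As drawn, C2-C8 and C7-O4 break, C8-O4 rises to a double bond, and C8 leaves with O4 and its carbonyl oxygen as carbon dioxide. In the ring, C2-C3 rises to a double bond, C5-C7 rises to a double bond and C3-C5 drops to a single bond, which leaves a diene with the ester group on C5.

From these structures the forecaster reasoned that the release of a very stable small molecule would favour the products. The forecaster expected the new conjugation in the ring to add to this, with the ester group lowering the product energy. The reaction should then be clearly downhill in electronic energy. For the barrier the forecaster pictured a six-electron cycloreversion with two sigma bonds stretching in concert. It reasoned that C7-O4 would lead the bond breaking. The forecaster expected the ester group on C5 to stabilise the developing pi system and lower the barrier.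

One saddle point can carry several barrier numbers, each correct for its own convention. Turning to numbers, what follows is electronic energy at ωB97M-V/def2-TZVP on geometries from B3LYP-D3(BJ)/def2-SVP in the gas phase, with each barrier counted from the reactant at its lowest located minimum, wherever nothing else is named. The calculation finds a barrier that comes to 39.9 kcal/mol in electronic energy above the reactant at its lowest located minimum at ωB97M-V/def2-TZVP//B3LYP-D3(BJ)/def2-SVP in the gas phase. The blind forecast of 29.0 kcal/mol for the barrier in electronic energy above the reactant at its lowest located minimum at ωB97M-V/def2-TZVP//B3LYP-D3(BJ)/def2-SVP in the gas phase proved 10.9 kcal/mol too low.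

With zero-point energy included, the saddle point stands at a barrier that comes to 37.1 kcal/mol in electronic energy with zero-point energy above the reactant at its lowest located minimum at ωB97M-V/def2-TZVP//B3LYP-D3(BJ)/def2-SVP in the gas phase. Next comes a barrier that comes to 37.5 kcal/mol in enthalpy above the reactant at its lowest located minimum at ωB97M-V/def2-TZVP//B3LYP-D3(BJ)/def2-SVP in the gas phase. The free-energy series opens with a barrier that comes to 36.7 kcal/mol in free energy (harmonic, 1 atm) above the reactant at its lowest located minimum at ωB97M-V/def2-TZVP//B3LYP-D3(BJ)/def2-SVP in the gas phase. Treatment of the low modes brings a barrier that comes to 36.7 kcal/mol in free energy (low modes after Grimme, 1 atm) above the reactant at its lowest located minimum at ωB97M-V/def2-TZVP//B3LYP-D3(BJ)/def2-SVP in the gas phase. The standard state of a free energy for a dissolved species is the reference concentration to which that species is referred. On the molar standard state, the harmonic treatment gives a barrier that comes to 36.7 kcal/mol in free energy (harmonic, 1 M) above the reactant at its lowest located minimum at ωB97M-V/def2-TZVP//B3LYP-D3(BJ)/def2-SVP in the gas phase, and the low-mode treatment gives a barrier that comes to 36.7 kcal/mol in free energy (low modes after Grimme, 1 M) above the reactant at its lowest located minimum at ωB97M-V/def2-TZVP//B3LYP-D3(BJ)/def2-SVP in the gas phase. Counted as a shift, the barrier, counted from the reactant at its lowest located minimum, falls by 2.8 kcal/mol when electronic energy with zero-point energy takes the place of electronic energy at B3LYP-D3(BJ)/def2-SVP in the gas phase, and the barrier, counted from the reactant at its lowest located minimum, falls by 3.2 kcal/mol when free energy (low modes after Grimme, 1 atm) takes the place of electronic energy at B3LYP-D3(BJ)/def2-SVP in the gas phase.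

The level of theory is the other thing that varies here. On the geometries optimised at B3LYP-D3(BJ)/def2-SVP, the saddle point's and those of the minima on both sides, the barrier in electronic energy above the reactant at its lowest located minimum in the gas phase comes to 32.8 kcal/mol at B3LYP-D3(BJ)/def2-SVP, 39.7 kcal/mol at M06-2X/6-311+G(d,p), 38.2 kcal/mol at PBE0-D3(BJ)/def2-SVP, 36.9 kcal/mol at PBE0-D3(BJ)/def2-TZVP and 39.9 kcal/mol at ωB97M-V/def2-TZVP. Taken singly, in electronic energy in the gas phase, the change from B3LYP-D3(BJ)/def2-SVP to PBE0-D3(BJ)/def2-SVP//B3LYP-D3(BJ)/def2-SVP raises the barrier, counted from the reactant at its lowest located minimum, by 5.4 kcal/mol. Next, in electronic energy in the gas phase, the change from B3LYP-D3(BJ)/def2-SVP to PBE0-D3(BJ)/def2-TZVP//B3LYP-D3(BJ)/def2-SVP raises the barrier, counted from the reactant at its lowest located minimum, by 4.1 kcal/mol. Lastly, in electronic energy in the gas phase, the change from B3LYP-D3(BJ)/def2-SVP to M06-2X/6-311+G(d,p)//B3LYP-D3(BJ)/def2-SVP raises the barrier, counted from the reactant at its lowest located minimum, by 6.9 kcal/mol.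

The path ends in a -6.4 kcal/mol reaction energy in electronic energy between the minima at the two ends of the path at ωB97M-V/def2-TZVP//B3LYP-D3(BJ)/def2-SVP in the gas phase. Its counterpart is a -9.1 kcal/mol reaction energy in electronic energy between the minima at the two ends of the path at B3LYP-D3(BJ)/def2-SVP in the gas phase. The separate molecules show a -1.2 kcal/mol reaction energy in electronic energy between the separate, relaxed molecules of the two sides at ωB97M-V/def2-TZVP//B3LYP-D3(BJ)/def2-SVP in the gas phase. The blind forecast of -21.0 kcal/mol for the reaction energy in electronic energy between the separate, relaxed molecules of the two sides at ωB97M-V/def2-TZVP//B3LYP-D3(BJ)/def2-SVP in the gas phase proved 19.8 kcal/mol too low.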